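Bonds to make and break, as drawn in `CO/[C:1](=[N:3]\C)[N-:9][N+:8]#[C:5]c1cccc(C#N)c1>>CO[c:1]1[n:3](C)[c:5](-c2cccc(C#N)c2)[n:8][n:9]1`: C5-N3 is the one new bond, and no bond between two atoms is lost outright; what else changes is bond order at C1 and C5.

As drawn, from left to right, this step is a ring closure of an N-imidoyl nitrile imine to a 4H-1,2,4-triazole.

Left side: `C/[N:3]=[C:1](/[N-:9][N+:8]#[C:5]c1cccc(C#N)c1)OC`, one open-chain molecule apart from its benzene ring. The chain runs from C1 through N9 and N8 to C5, and N3 is a branch on C1, joined to it by a double bond. C5 is the carbon of the nitrile imine unit, triply bonded to N8, and N3 is the imine nitrogen. N9 carries the formal negative charge and N8 the formal positive one.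

Substituents at the reacting atoms, for later: C1 carries a methoxy group, N3 a methyl group, and C5 a phenyl ring with a cyano group meta to the point of attachment.

Right side: `COc1nnc(-c2cccc(C#N)c2)n1C`, again one molecule, now with a ring of five atoms and no formal charges.

The new bond joins C5 to N3, the two ends of the open-chain skeleton, and N3 ends up between C1 and C5 in the ring. Written with localised double bonds, the product shows three further changes. C1-N3 drops to a single bond. N9-C1 rises to a double bond. C5-N8 goes from a triple bond to a double bond.

Everything here is at B3LYP-D3(BJ)/def2-SVP in the gas phase, the geometries and harmonic frequencies too; throughout this class one molecule becomes another; both reaction energies are taken between the reactant and the product, each at its lowest located minimum, the reactant side's energy being taken off the product side's. The electronic reaction energy of this step, -52.4 kcal/mol, becomes -49.8 kcal/mol with zero-point energy: the correction amounts to +2.6 kcal/mol. Every vibration keeps some energy even at absolute zero, its zero-point energy, and the correction is the change of that energy; the number of molecules stays the same, so no free motion is traded for vibration: the correction comes from vibrations that have grown stiffer or softer. Leaving the class aside and counting all 17,607 computed steps in which one molecule becomes another, none larger than 26 non-hydrogen atoms, the middle one of the corrections is 0.0 kcal/mol; four in five stay between -0.9 kcal/mol and +1.9 kcal/mol; so the rule by the count of molecules reads, for a step of no known class: its electronic reaction energy unchanged, with 1.9 kcal/mol as the margin. In this one class 65 steps are counted: median correction +2.4 kcal/mol, four fifths of them between +2.1 kcal/mol and +2.7 kcal/mol; this step lies inside that range. The class's rule gives a further step's reaction energy with zero-point energy as its electronic reaction energy plus 2.4 kcal/mol, and its margin is 0.3 kcal/mol (how far that range reaches from its median: at least four in five of the counted steps stay within that margin); such a margin covers the correction alone and says nothing of how accurate either reaction energy is. This step by the count of molecules: -52.4 kcal/mol unchanged, against -49.8 kcal/mol from the calculation, a gap of 2.6 kcal/mol, outside the count's margin of 1.9 kcal/mol. By the class's rule the estimate is -52.4 kcal/mol plus 2.4 kcal/mol, or -50.0 kcal/mol: a gap of 0.2 kcal/mol to the computed -49.8 kcal/mol, inside that rule's margin of 0.3 kcal/mol; the nearer estimate is the class's. B3LYP-D3(BJ)/def2-SVP puts this step's electronic reaction energy too high: on the same geometries ωB97M-V/def2-TZVP gives -60.2 kcal/mol.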